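`C[C:1]1=[C:3](Br)[C@@:4]2(C(F)(F)F)[C:9](=O)[O:7][C@@H:8]1[CH:11]=[CH:5]2>>O=[C:9]=[O:7].C[c:1]1[cH:8][cH:11][cH:5][c:4](C(F)(F)F)[c:3]1Br`

`C[C:1]1=[C:3](Br)[C@@:4]2(F)[C:9](=O)[O:7][C@@H:8]1[CH:11]=[CH:5]2>>O=[C:9]=[O:7].C[c:1]1[cH:8][cH:11][cH:5][c:4](F)[c:3]1Br`

The pair shown is made of two reactions of a single class: from left to right as drawn, a retro-Diels-Alder loss of carbon dioxide from the bicyclic adduct of a 2-pyrone and an alkyne each time.

Both the trifluoromethyl member and the fluoro member are built on one frame, and a single group on it differs. The left-hand side of each reaction is one bicyclic molecule. Its bridgehead carbons, C4 and C8, are joined by three bridges of two atoms each: C3 and C1, C5 and C11, and C9 and O7. C1 carries a methyl group, C3 carries a bromine, and C9 and O7 belong to a cyclic ester, with C9 as its carbonyl carbon. The right-hand side of each reaction is two molecules: carbon dioxide, which holds C9 and O7, and a benzene ring made of C1, C3, C4, C5, C11 and C8.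

Two bonds are gone on the right-hand side: C4-C9 and C8-O7. C9-O7 rises to a double bond. C4-C5, C4-C3, C11-C8 and C8-C1 gain double-bond character. The two carbon-carbon double bonds of the left-hand side, C5-C11 and C3-C1, become part of the benzene ring.

The changed group is a trifluoromethyl group in one member and a fluorine atom in the other. On the left-hand side it sits on bridgehead C4, an atom that loses its bond to C9. On the right-hand side it sits on ring carbon C4, next to the bromine-bearing C3 and opposite C8.

Lower means more negative or less positive, and a lower member is named only where the two differ by more than 1.0 kcal/mol; structures are not part of the comparison: reactants and products are the gas-phase ones in both media; either member's reaction energy is a difference between the separate, relaxed molecules of the two sides: right-hand side less left-hand side; only the medium changes; the reaction energies stay electronic and at B3LYP-D3(BJ)/def2-SVP.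

Taken in the gas phase, the reaction energy is -48.2 kcal/mol in the trifluoromethyl member's case and -50.1 kcal/mol in the fluoro member's: the fluoro member is lower in reaction energy by 1.9 kcal/mol.

In a conductor-like polarizable continuum model of toluene the trifluoromethyl member shows a reaction energy of -46.7 kcal/mol, the fluoro member one of -48.2 kcal/mol: a difference of 1.5 kcal/mol, and the fluoro member lies lower.

The difference, the fluoro member's reaction energy less the trifluoromethyl member's, is itself a reaction energy: that of a formal exchange, the fluoro member's reaction run forwards and the trifluoromethyl member's run backwards.

The shifts from the gas phase to the conductor-like model of toluene are +1.5 kcal/mol (the trifluoromethyl member) and +1.9 kcal/mol (the fluoro member); with its sign, the difference is -1.9 kcal/mol before and -1.5 kcal/mol after the change, 0.4 kcal/mol apart.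

From 245 reactions of this class 326 pairs were formed and counted: one reaction energy shifts by 1.6 kcal/mol and a pair's difference by 0.1 kcal/mol (median sizes); in eight pairs out of ten the difference changes by 0.3 kcal/mol at most; ranking is possible in the gas phase for 247 pairs: in the conductor-like model of toluene the ranking comes out the same in 239, opposite in none, too close to call in 8; that count includes this pair.

If a further pair from the class is to be judged, take the difference in the conductor-like model of toluene to be its value in the gas phase: within 0.3 kcal/mol of that value eight times out of ten; in 239 of the 247 ranked pairs the lower member stays the same; for a single reaction energy the median shift is 1.6 kcal/mol, two times the difference's 0.1 kcal/mol or more; the counts compare one setting with the other and give no verdict on the continuum model.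

This pair's own difference changes by 0.4 kcal/mol between the two settings, outside the rule's 0.3 kcal/mol; the ranking is the same both times: the fluoro member lies lower in the gas phase and in the conductor-like model of toluene.

How often such an estimate holds was counted on some computed cases of the class; for further cases it may hold less often.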